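Bonds to make and break in `Cc1ccc(/[C:8](=[N:7]\C)[N:6]=[N+:3]=[N-:9])cc1>>Cc1ccc(-[c:8]2[n:7](C)[n:9][n:3][n:6]2)cc1`: N7-N9 is the one to make, while C8-N6, N7-C8, N6-N3 and N3-N9 stay in place and change order. The step drawn here, read from left to right, is an azide-tetrazole ring closure.

Reactant, atom by atom. C8 is the hub: it carries the para-methylphenyl group, a double bond to N7 and a single bond to N6. N7 has two neighbours, C8 and a methyl group. N6 is the inner end of the azide chain, which runs from N6 through N3 to N9, with double bonds all along it as drawn. The formal plus charge sits on N3 and the formal minus charge on N9, the outer end, whose one neighbour is N3. The molecule as a whole is neutral. The benzene ring has two substituents, opposite each other: C8 on one side and a methyl group on the other. Neither that ring nor its methyl group has a bond on the list of changes, and the same goes for the methyl group on N7.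

Now the new bond. N9, the outer end of the chain, joins N7. The product `Cc1ccc(-[c:8]2[n:6][n:3][n:9][n:7]2C)cc1` has a new five-membered ring made of C8, N7, N9, N3 and N6, and it carries no formal charges. In a Kekulé drawing of that ring, C8-N6 gains double-bond character, and N7-C8 and N6-N3 drop to single bonds. C8 keeps the para-methylphenyl group, and N7 keeps its methyl group, now with N9 as a new neighbour.

Barriers from the reactant at its lowest located minimum, in electronic energy, in the gas phase, on geometries optimised at B3LYP-D3(BJ)/def2-SVP. -0.5 kcal/mol: by so much this step's barrier moves from B3LYP/def2-SVP, 13.5 kcal/mol, to B3LYP-D3(BJ)/def2-SVP, 13.0 kcal/mol. Over 355 steps of the class, computed alike, that change has a median of -0.6 kcal/mol; its middle eight tenths run from -1.0 kcal/mol to -0.5 kcal/mol: this step lies at the upper edge of that span. A next step of this class computed alike: its barrier at B3LYP/def2-SVP plus the class's median, give or take 0.4 kcal/mol, is what to expect at B3LYP-D3(BJ)/def2-SVP: it held in eight of ten or more of these steps. For this step too the sum came within the allowance: 12.9 kcal/mol, 0.1 kcal/mol from its barrier at B3LYP-D3(BJ)/def2-SVP.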